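What does this step do to the bonds of its two molecules, atom by atom?

Here is the step as drawn: `c1ccc([N+:1](=[CH2:2])[O-:7])cc1.COC[C:5]#[N:9]>>COC[C:5]1=[N:9][CH2:2][N:1](c2ccccc2)[O:7]1`.

The step drawn here, read from left to right, is a 1,3-dipolar cycloaddition of a nitrone to a cyano group.

Start with what stands on the reacting atoms. In the nitrone `[CH2:2]=[N+:1]([O-:7])c1ccccc1`, the nitrogen N1 bears a phenyl ring and a formal positive charge. O7, the oxygen on N1, carries the matching formal negative charge. C2, the carbon on N1, is a methylene end with two hydrogens. The second molecule, `COC[C:5]#[N:9]`, has its cyano group on a methylene carbon, and that carbon carries a methoxy group. C5 is the cyano carbon, and N9 is the cyano nitrogen, the end of the chain with nothing further on it.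

The product side holds a single molecule, `COC[C:5]1=[N:9][CH2:2][N:1](c2ccccc2)[O:7]1`, with a five-membered ring and no formal charges. Two bonds are new. C2-N9 forms between the methylene end of the nitrone and the cyano nitrogen. O7-C5 forms between the nitrone oxygen and the cyano carbon. No pair of atoms bonded on the reactant side is parted on the product side. C2-N1, drawn double in the nitrone, drops to a single bond. N9-C5, drawn triple in the second molecule, stands as a double bond in the ring.

Energies, geometries and harmonic frequencies alike come from B3LYP-D3(BJ)/def2-SVP, gas phase; a reaction energy here is the product side's energy less the reactant side's, taken between the separate, relaxed molecules of the two sides; throughout this class two molecules become one. The electronic reaction energy of this step, -32.8 kcal/mol, becomes -28.7 kcal/mol with zero-point energy: the correction amounts to +4.1 kcal/mol. Joining two molecules into one turns part of their free motion into vibrations; each vibration holds zero-point energy even at absolute zero, and the product side carries more of that energy. Across all classes, over 22,029 computed steps in which two molecules become one (none larger than 28 non-hydrogen atoms), the median correction is +4.5 kcal/mol, four in five from +3.4 kcal/mol to +5.6 kcal/mol; without a class to go by, the estimate is the electronic reaction energy plus 4.5 kcal/mol, give or take 1.1 kcal/mol. That margin comes from the classes counted, most of them cycloadditions, and holds less often outside them. In this class by itself 67 steps are counted: a median correction of +3.6 kcal/mol, with four in five from +3.3 kcal/mol to +3.8 kcal/mol; this step's own correction lies over that range. With the class known, add 3.6 kcal/mol to a further step's electronic reaction energy to get the one with zero-point energy, with a margin of 0.3 kcal/mol (how far that range reaches from its median); neither margin says how accurate a reaction energy is at this level: each measures the spread of the correction. The coarser rule, worked on this step, gives -28.3 kcal/mol where the calculation has -28.7 kcal/mol: 0.4 kcal/mol apart, inside the coarser rule's margin of 1.1 kcal/mol. With the class known, -32.8 kcal/mol plus 3.6 kcal/mol comes to -29.2 kcal/mol, which leaves 0.5 kcal/mol to the computed -28.7 kcal/mol, outside the class's margin of 0.3 kcal/mol; the nearer estimate is the coarser one.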